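Student: For `[CH2:5]=[CH2:9].[H]/N=[C:4](\C(=O)O)[NH2:1]>>[H]/N=[C:4](\C(=O)O)[CH2:9][CH2:5][NH2:1]`, which bonds change, and what correction and what margin belong to its barrier?

Tutor: C9-C4 and C5-N1 have to be made, and C4-N1 has to be broken. In this step, as in every member of its class, a carbon-carbon bond forms, a carbon-nitrogen bond forms, a carbon-nitrogen bond breaks and a carbon-carbon double bond becomes a single bond; the members are steps that start from two molecules, all from a public data set and recomputed here. Of a structure only the changing bonds, and which of them have an atom in common, decide on membership; 10 non-hydrogen atoms is the largest member's size.

Now the two molecules. Ethene, `[CH2:5]=[CH2:9]`, has two methylene carbons, C5 and C9, joined by a double bond, with only hydrogens beyond that. The other molecule, `[H]/N=[C:4](/[NH2:1])C(=O)O`, is a carboxylic acid built on an amidine. Its carbon C4 bears three groups: the carboxylic acid group through a carbon-carbon bond, an imine nitrogen with one hydrogen through a double bond, and the amino group N1, with two hydrogens, through the single bond C4-N1. With two nitrogens on it, C4 is the amidine carbon. Each new bond runs from one molecule to the other, and each ethene carbon takes one end of the bond that breaks: C4 goes to C9, N1 goes to C5. At the saddle point the reacting atoms C4, C9, C5 and N1 form a ring of four atoms. C9-C5 drops to a single bond in the same step. New in the product, `[H]/N=[C:4](/[CH2:9][CH2:5][NH2:1])C(=O)O`, is a chain of two methylene groups on C4: C9 stands where N1 stood, and the amino group N1 now ends the chain on C5.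

One level throughout, B3LYP-D3(BJ)/def2-SVP, geometries and harmonic frequencies included; 298.15 K, ideal gases at 1 atm each; in this class two molecules meet at the saddle point; each barrier is taken from the separated molecules. Three terms lead from the electronic barrier to the free energy of activation: zero-point energy, thermal enthalpy, and minus the temperature times the entropy, each as a change. In free energy the barrier of this step reads 61.3 kcal/mol, in electronic energy 48.4 kcal/mol: they differ by the correction, +12.9 kcal/mol. +12.3 kcal/mol is the entropy term by itself: where two molecules moved and turned freely, one unit does so at the saddle point, and the rest has become vibration. +14.1 kcal/mol is the median correction over 210 of the class's steps, and +12.6 kcal/mol to +15.5 kcal/mol holds four in five of them; the step told here lies inside that range. A margin of 1.5 kcal/mol around the electronic barrier plus 14.1 kcal/mol took in at least four in five of these steps: keep it for a further step. On this step the rule predicts 62.5 kcal/mol, the calculation finds 61.3 kcal/mol, 1.2 kcal/mol away, inside the margin.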